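`CC(=O)OC[C:7]([C:6](C)(C)[B:2](C)C)=[O:8]`

Two bonds are the job here: B2-O8 forms and B2-C6 breaks, as drawn in `CC(=O)OC[C:7]([C:6](C)(C)[B:2](C)C)=[O:8]>>CC(=O)OC[C:7](=[C:6](C)C)[O:8][B:2](C)C`. As drawn, from left to right, this step is a 1,3-shift of boron from carbon to oxygen in an alpha-boryl ketone. On the left, C6 carries two methyl groups and the boron with its own two methyl groups. C7 is the ketone carbon, with O8 double-bonded to it and, on its other side, a methylene that leads to the ester group. On the right, boron is bonded to O8 and C6 keeps its two methyl groups. C6-C7 rises to a double bond, and C7-O8 drops to a single bond.

I make molecules, and a computed barrier reaches me as one number with a level attached. The saddle point of this shift and the minima on both sides were optimised at B3LYP-D3(BJ)/def2-SVP in gas phase, and every other level here is a single point on those geometries. How high is the barrier for boron to cross from C6 to O8? How far does that figure differ from level to level? What is the energy of the step from end to end at each level?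

Unless something else is named, barriers are counted from the reactant at its lowest located minimum and given in electronic energy, in the gas phase, at B3LYP-D3(BJ)/def2-SVP. Take the shifts from the geometry's own level in turn, one functional after another. To begin, going from B3LYP-D3(BJ)/def2-SVP to B3LYP/6-31G(d)//B3LYP-D3(BJ)/def2-SVP, in electronic energy in the gas phase, lowers the barrier, counted from the reactant at its lowest located minimum, by 2.9 kcal/mol. For a different functional, going from B3LYP-D3(BJ)/def2-SVP to M06-2X/6-311+G(d,p)//B3LYP-D3(BJ)/def2-SVP, in electronic energy in the gas phase, moves the barrier, counted from the reactant at its lowest located minimum, by 0.6 kcal/mol: the two values count as about the same. Another functional again: going from B3LYP-D3(BJ)/def2-SVP to ωB97M-V/def2-TZVP//B3LYP-D3(BJ)/def2-SVP, in electronic energy in the gas phase, moves the barrier, counted from the reactant at its lowest located minimum, by 1.0 kcal/mol: the two values count as about the same. The last functional comes with two basis sets. With the first of them, going from B3LYP-D3(BJ)/def2-SVP to ωB97X-D/6-311+G(d,p)//B3LYP-D3(BJ)/def2-SVP, in electronic energy in the gas phase, raises the barrier, counted from the reactant at its lowest located minimum, by 2.8 kcal/mol. With the second, going from B3LYP-D3(BJ)/def2-SVP to ωB97X-D/def2-TZVP//B3LYP-D3(BJ)/def2-SVP, in electronic energy in the gas phase, moves the barrier, counted from the reactant at its lowest located minimum, by 0.7 kcal/mol: the two values count as about the same.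

For the barrier itself, keeping the structures of the saddle point and of the minima on both sides as B3LYP-D3(BJ)/def2-SVP gave them, the barrier in electronic energy above the reactant at its lowest located minimum in the gas phase is 15.1 kcal/mol at B3LYP-D3(BJ)/def2-SVP, 12.2 kcal/mol at B3LYP/6-31G(d), 15.7 kcal/mol at M06-2X/6-311+G(d,p), 14.1 kcal/mol at ωB97M-V/def2-TZVP, 17.9 kcal/mol at ωB97X-D/6-311+G(d,p) and 15.8 kcal/mol at ωB97X-D/def2-TZVP.

Now the step from end to end, ketone to boron-oxygen product. The calculation starts with a reaction energy of -23.2 kcal/mol at B3LYP-D3(BJ)/def2-SVP in the gas phase, in electronic energy, between the reactant and the product, each at its lowest located minimum. Beside it stands a reaction energy of -26.0 kcal/mol at B3LYP/6-31G(d)//B3LYP-D3(BJ)/def2-SVP in the gas phase, in electronic energy, between the reactant and the product, each at its lowest located minimum. Next comes a reaction energy of -20.9 kcal/mol at M06-2X/6-311+G(d,p)//B3LYP-D3(BJ)/def2-SVP in the gas phase, in electronic energy, between the reactant and the product, each at its lowest located minimum. The following entry is a reaction energy of -21.1 kcal/mol at ωB97M-V/def2-TZVP//B3LYP-D3(BJ)/def2-SVP in the gas phase, in electronic energy, between the reactant and the product, each at its lowest located minimum. The two remaining single points give a reaction energy of -17.9 kcal/mol at ωB97X-D/6-311+G(d,p)//B3LYP-D3(BJ)/def2-SVP in the gas phase, in electronic energy, between the reactant and the product, each at its lowest located minimum and a reaction energy of -20.2 kcal/mol at ωB97X-D/def2-TZVP//B3LYP-D3(BJ)/def2-SVP in the gas phase, in electronic energy, between the reactant and the product, each at its lowest located minimum.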